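Let us begin with what the forecaster could see. It had the two drawn molecules, the product, the list of bonds that change, the level of theory and the medium. It had no energy, no length and no bond order from the calculation. On the board we write the whole change as `CC[CH:3]=[N+:9]=[N-:7].C1[CH:5]=[CH:4]1>>CC[C@@H:3]1[N:9]=[N:7][C@@H:4]2C[C@H:5]12`. To fix the names, partner A is `CC[CH:3]=[N+:9]=[N-:7]`, which bears C3, N7 and N9, and partner B is `[CH:4]1=[CH:5]C1`, which bears C4 and C5. Reading the drawing, C3-C5 forms and N7-C4 forms, so a new five-membered ring closes and shares one edge with the three-membered ring that partner B brings along. The ethyl group stays on C3 throughout.

Now the reasoning from the structures alone. The forecaster reasoned that the small ring of the alkene would make its double bond unusually reactive. It thought that the alkyl-bearing carbon end of the dipole would be the nucleophilic end. From these two points the forecaster concluded that the barrier should be low for a cycloaddition. The forecaster argued that the carbon end should make the closer contact, and that the nitrogen end should stay further from its partner atom at the saddle point. The forecaster assumed that the ring closure would release energy, and it reasoned that the saddle point should therefore come early and should show long partial bonds.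

We turn to the calculation, geometry before energy. On the course of the reaction, the path runs in one stage, and the reacting atoms at the saddle point make up a ring of five. The optimised saddle point has C3-C5 measuring 2.30 Å at the transition state. For this carbon-carbon contact, the forecast of 2.20 Å for C3-C5 came out 0.10 Å too short, which counts as a hit. The same bond ends as C3-C5 measuring 1.52 Å at the product end of the path. Across the ring we find N7-C4 measuring 2.44 Å at the transition state. The forecast of 2.50 Å for N7-C4 came out 0.06 Å too long, which counts as a hit. That bond ends as N7-C4 measuring 1.46 Å at the product end of the path.

How far have the bonds come by then? A word on definitions: by bond order is meant the Wiberg bond order in the IAO basis, by charge the IAO charge, at B3LYP-D3(BJ)/def2-SVP. By that count C3-C5 has covered 26% of the way to its product bond order at the transition state, and N7-C4 has covered 20% of the way to its product bond order. The bonds already present in the two partners show C3-N9 with a bond order of 1.33, C5-C4 with a bond order of 1.65 and N9-N7 with a bond order of 2.30. In the mean, on average the two forming bonds stand at 23% of their change in bond order. As to where the saddle point lies along the path, the blind forecast that the transition state would be early holds: this is an early transition state.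

Where does charge go? In the computed structure partner A has given up 0.12 e of charge at the transition state, and partner B has taken up 0.12 e of charge at the transition state.

That leaves the energies, and we need a convention for them: barriers are counted from the complex of the two partners; unless something else is named they are given in electronic energy, in the gas phase, at ωB97M-V/def2-TZVP//B3LYP-D3(BJ)/def2-SVP. Between the two ends of the path we obtain a reaction energy in electronic energy between the minima at the two ends of the path at ωB97M-V/def2-TZVP//B3LYP-D3(BJ)/def2-SVP in the gas phase that comes to -63.9 kcal/mol. For the climb itself, on the geometries optimised at B3LYP-D3(BJ)/def2-SVP, the saddle point's and those of the minima on both sides, the barrier in electronic energy above the complex of the two partners in the gas phase comes to 8.6 kcal/mol at B3LYP-D3(BJ)/def2-SVP, 9.8 kcal/mol at B3LYP/6-31G(d), 9.6 kcal/mol at B3LYP-D3(BJ)/def2-TZVP, 8.3 kcal/mol at PBE0-D3(BJ)/def2-TZVP and 10.7 kcal/mol at ωB97M-V/def2-TZVP. On the height of that climb, the blind forecast of 11.0 kcal/mol for the barrier in electronic energy above the complex of the two partners at ωB97M-V/def2-TZVP//B3LYP-D3(BJ)/def2-SVP in the gas phase came out 0.3 kcal/mol too high, which counts as a hit.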